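`[H]/N=[CH:9]\[O:7][CH:4](CC)[NH:6]O`

Student: How far does the barrier of this fragmentation differ from one level of theory to another?

Tutor: Let us begin with the bonds. N6-C9 forms. O7-C9 breaks, and C4-N6 breaks as well. C4-O7, drawn single in the reactant, rises to a double bond in the aldehyde. The reactant is `[H]/N=[CH:9]\[O:7][CH:4](CC)[NH:6]O`. In it C4 carries an ethyl group, the oxygen O7 and the nitrogen N6, and N6 bears a hydroxyl group. O7 links C4 to C9, the carbon of the imine end. The whole change reads `[H]/N=[CH:9]\[O:7][CH:4](CC)[NH:6]O>>CC[CH:4]=[O:7].[H]/N=[CH:9]\[NH:6]O`.

Follow the atoms. N6 leaves C4 and takes the place of O7 on C9, while O7 stays with C4. What remains of the C4 side is `CC[CH:4]=[O:7]`, and the nitrogen side becomes `[H]/N=[CH:9]\[NH:6]O`. At the saddle point the reacting atoms C4, N6, C9 and O7 form a ring of four atoms.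

Now to your question. The saddle point and the minima on both sides of it were optimised once, at the geometry's own level, and every other level is a single point on those same structures. Before any energy we need a convention: the level is B3LYP-D3(BJ)/def2-SVP in the gas phase and the energies are given in electronic energy, unless something else is named; a barrier is counted from the minimum at the reactant end of the path.

Two things are open. How high is the barrier at the geometry's own level, and what does each of the other levels give on the same structures? How high do the products lie above or below the reactant at each level?

The barriers come as one set: keeping the structures of the saddle point and of the minima on both sides as B3LYP-D3(BJ)/def2-SVP gave them, the barrier in electronic energy above the minimum at the reactant end of the path in the gas phase is 51.7 kcal/mol at B3LYP-D3(BJ)/def2-SVP, 52.6 kcal/mol at B3LYP/def2-SVP, 54.6 kcal/mol at M06-2X/def2-TZVP and 53.1 kcal/mol at ωB97M-V/def2-TZVP.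

The reaction energies are a separate matter, taken in the same order of levels. At the geometry's own level the step has a 3.9 kcal/mol reaction energy in electronic energy between the minima at the two ends of the path at B3LYP-D3(BJ)/def2-SVP in the gas phase. With the dispersion term left off, the computed value is a 3.2 kcal/mol reaction energy in electronic energy between the minima at the two ends of the path at B3LYP/def2-SVP//B3LYP-D3(BJ)/def2-SVP in the gas phase. The next level in the order yields an 8.1 kcal/mol reaction energy in electronic energy between the minima at the two ends of the path at M06-2X/def2-TZVP//B3LYP-D3(BJ)/def2-SVP in the gas phase. The remaining one comes out with a 6.8 kcal/mol reaction energy in electronic energy between the minima at the two ends of the path at ωB97M-V/def2-TZVP//B3LYP-D3(BJ)/def2-SVP in the gas phase.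

Only now do we set each barrier against that of the geometry's own level, again one level at a time. To start, in electronic energy in the gas phase, the change from B3LYP-D3(BJ)/def2-SVP to B3LYP/def2-SVP//B3LYP-D3(BJ)/def2-SVP moves the barrier, counted from the minimum at the reactant end of the path, by 1.0 kcal/mol, which counts as about the same. Next, in electronic energy in the gas phase, the change from B3LYP-D3(BJ)/def2-SVP to M06-2X/def2-TZVP//B3LYP-D3(BJ)/def2-SVP raises the barrier, counted from the minimum at the reactant end of the path, by 2.9 kcal/mol. Finally, in electronic energy in the gas phase, the change from B3LYP-D3(BJ)/def2-SVP to ωB97M-V/def2-TZVP//B3LYP-D3(BJ)/def2-SVP raises the barrier, counted from the minimum at the reactant end of the path, by 1.4 kcal/mol.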